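`C/[N:8]=[CH:9]/[CH:2]=[C:1](/C(F)(F)F)[O:3][SiH:6](C)C`

What changes in this step, and what barrier should I allow for it?

The bond to be made is N8-Si6 and the bond to be broken is O3-Si6, in this reaction as drawn: `C/[N:8]=[CH:9]/[CH:2]=[C:1](/C(F)(F)F)[O:3][SiH:6](C)C>>C[N:8](/[CH:9]=[CH:2]\[C:1](C(F)(F)F)=[O:3])[SiH:6](C)C`. As drawn, from left to right, this step is a 1,5-shift of a silyl group from oxygen to nitrogen. Let us take the reactant slowly, reading along its chain from the nitrogen end. N8 carries a methyl group and is double bonded to C9. C9 bears one hydrogen and is joined by a single bond to C2, which also bears one hydrogen. C2 is double bonded to C1, and C1 carries the trifluoromethyl group and O3. O3 is the atom that holds the silyl group: Si6 bears one hydrogen and two methyl groups. In the product, N8 bears the methyl group, Si6 and C9, each through a single bond, with N8-C9 dropping to a single bond. C9-C2 rises to a double bond, C2-C1 drops to a single bond, and C1-O3 rises to a double bond, which makes C1 a ketone carbon.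

On geometries from B3LYP-D3(BJ)/def2-SVP throughout: electronic energies in the gas phase, with barriers from the reactant at its lowest located minimum. This step's barrier reads 4.6 kcal/mol at B3LYP-D3(BJ)/def2-SVP and 5.8 kcal/mol at B3LYP-D3(BJ)/def2-TZVP, a move by +1.2 kcal/mol. The 64 steps of its class computed alike show +1.1 kcal/mol in the median for that change, eight of ten between +0.7 kcal/mol and +3.0 kcal/mol: this step lies inside that span. Here the allowance outweighs the class's median move, +1.1 kcal/mol; for a next step computed alike expect the barrier at B3LYP-D3(BJ)/def2-TZVP within 1.9 kcal/mol of its barrier at B3LYP-D3(BJ)/def2-SVP plus the class's median: of the steps counted, eight of ten or more bear that out. This step's own two misses: 1.2 kcal/mol with nothing added, 0.1 kcal/mol with the median added (5.7 kcal/mol against 5.8 kcal/mol); the second is within the allowance. The 64 steps counted include this step.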